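Student: What happens when this sulfur ring opens, and how do I state the barrier of that step?

Tutor: Start with the groups in `C[C:3]1(C)[CH:8]=[CH:4][CH:9]=[C:2](C(F)(F)F)[S:6]1>>C[C:3](C)=[CH:8]/[CH:4]=[CH:9]\[C:2](C(F)(F)F)=[S:6]`. C3 carries two methyl groups, and its other two neighbours are S6 and C8. C2 carries the trifluoromethyl group, and its other two neighbours are S6 and C9. S6 links those two carbons and bears nothing further. The ring has six atoms, and C8, C4 and C9 complete it, each with one hydrogen. C8-C4 and C9-C2 are drawn as double bonds, and C4-C9, S6-C2 and S6-C3 are drawn as single bonds. As drawn, from left to right, this step is a six-electron ring opening of a 2H-thiopyran, in which the bond from sulfur to the saturated ring carbon breaks, to an open-chain thiocarbonyl compound with a cis middle double bond. Reading the drawing from left to right, S6-C3 breaks. S6-C2 rises to a double bond, and C3-C8 rises to a double bond. C8-C4 drops to a single bond, and C9-C2 drops to a single bond. C4-C9 rises to a double bond in the middle of the chain. In the open chain, S6 now bears its double bond to C2 and nothing else, and C3 now bears a double bond to C8 beside its two methyl groups. In this class one molecule passes through the saddle point; its barriers here are measured from the reactant at its lowest located minimum, at B3LYP-D3(BJ)/def2-SVP, on that level's own geometries and harmonic frequencies, the gas ideal at 1 atm, 298.15 K. The Gibbs free energy of activation is the electronic barrier plus the changes in zero-point energy and thermal enthalpy, plus the entropy term, which is minus the temperature times the change in entropy. This step has an electronic barrier of 24.7 kcal/mol; in free energy it stands at 22.8 kcal/mol: a correction of -1.9 kcal/mol. The entropy term alone comes to -0.6 kcal/mol: a single molecule keeps its translation and nearly all its rotation on the way to the saddle point. The class is counted over 53 steps: their median correction is -1.6 kcal/mol, and four in five of them fall between -2.2 kcal/mol and -1.4 kcal/mol; the step told here lies inside that range. Taking 1.6 kcal/mol off the electronic barrier of each of these steps gave the one in free energy to within 0.6 kcal/mol in at least four cases in five: the margin to keep. Tried on this step: 24.7 kcal/mol with 1.6 kcal/mol taken off comes to 23.1 kcal/mol; the calculation gives 22.8 kcal/mol: 0.3 kcal/mol off, inside the margin. On the same geometries the more reliable ωB97M-V/def2-TZVP gives this step an electronic barrier of 33.2 kcal/mol.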